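The question: which bonds change in `CC(=O)N(C)[C:8]1=[CH:3][CH2:6][O:4][S@:7](=O)[CH2:1]1>>CC(=O)N(C)[C:8]([CH:3]=[CH2:6])=[CH2:1].O=[S:7]=[O:4]`, what barrier does this step have in each of two kinds of calculation, and what does that say for a next step of its class?

The bonds to be broken are C1-S7 and C6-O4; no new bond is made between separate atoms, while C1-C8, C3-C6 and O4-S7 each rise to a double bond and C8-C3 drops to a single bond.

The step drawn here, read from left to right, is a retro-hetero-Diels-Alder loss of sulfur dioxide from a sultine to a diene.

The reactant `CC(=O)N(C)[C:8]1=[CH:3][CH2:6][O:4][S@:7](=O)[CH2:1]1` is a six-membered ring of C1, C8, C3, C6, O4 and S7. Going round it, C8 is joined to C3 by the one carbon-carbon double bond of the ring. C3 is bonded to the methylene carbon C6, C6 to the ring oxygen O4, O4 to the sulfur S7, S7 to the methylene carbon C1, and C1 to C8. S7 carries a second oxygen outside the ring by a double bond, and the drawing specifies its configuration. C8 bears no hydrogen: its substituent is an amide nitrogen that carries a methyl group and an acetyl group. C3 bears one hydrogen, and C1 and C6 bear two each.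

The ring is open in the products. The diene `[CH2:6]=[CH:3][C:8](=[CH2:1])N(C)C(C)=O` is a chain of four carbons with methylene ends at C1 and C6 and the amide nitrogen on C8, and `O=[S:7]=[O:4]` is a separate molecule in which S7 bears O4 and the second oxygen alone.

Electronic energies in the gas phase, barriers from the reactant at its lowest located minimum; both levels on geometries from B3LYP-D3(BJ)/def2-SVP. The transition state computed for this step is the exo one. At B3LYP-D3(BJ)/def2-SVP this step's barrier is 19.0 kcal/mol, at B3LYP-D3(BJ)/def2-TZVP 14.6 kcal/mol: a move by -4.4 kcal/mol. Its class, 96 steps computed alike, has a median of -4.7 kcal/mol for that change, with eight of ten from -5.3 kcal/mol to -3.3 kcal/mol: this step lies inside that span. A next step of this class computed alike: its barrier at B3LYP-D3(BJ)/def2-SVP plus the class's median, give or take 1.4 kcal/mol, is what to expect at B3LYP-D3(BJ)/def2-TZVP: it held in eight of ten or more of these steps. On this step itself 19.0 kcal/mol with the median added gives 14.3 kcal/mol, 0.3 kcal/mol from the 14.6 kcal/mol at B3LYP-D3(BJ)/def2-TZVP: within that allowance; without the median added the miss is 4.4 kcal/mol; this step is one of the 96 steps counted.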